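`Clc1ccccc1[C:6]#[N+:2][O-:7].FC(F)(F)[C:1]#[CH:4]>>FC(F)(F)[c:1]1[o:7][n:2][c:6](-c2ccccc2Cl)[cH:4]1`

`Clc1ccccc1[C:6]#[N+:2][O-:7].C[C:1]#[CH:4]>>C[c:1]1[o:7][n:2][c:6](-c2ccccc2Cl)[cH:4]1`

One class holds both reactions shown: taken from left to right as drawn, either one is a 1,3-dipolar cycloaddition of a nitrile oxide to an alkyne.

A single group separates the two drawings: the trifluoromethyl member has a trifluoromethyl group on C1 of its alkyne, and the methyl member has a methyl group at that position. The left-hand side of each reaction holds two separate molecules. One is the same nitrile oxide in both members: C6 carries a phenyl ring with a chlorine beside the point of attachment, C6 is triply bonded to N2, and N2 is bonded to O7, with a positive formal charge on N2 and a negative one on O7. The other is a terminal alkyne, its triple bond joining C1 to C4, with a hydrogen on C4. The right-hand side holds one molecule, with a ring of five atoms running from C1 through O7, N2, C6 and C4 back to C1. Two bonds form: C6-C4 forms between the nitrile oxide carbon and the alkyne carbon that bears hydrogen, and O7-C1 forms between the oxygen and the alkyne carbon that bears the changed group. The triple bonds between C6 and N2 and between C4 and C1 stand on the left-hand side alone; on the right-hand side both atom pairs are joined by ring bonds. The formal charges on N2 and O7 are gone as well. The changed group sits directly on C1 on both sides: on the left-hand side at one end of the alkyne triple bond, on the right-hand side on a ring carbon bonded to O7 and C4.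

In the solvent model no structure is relaxed again: reactants and products stand as optimised in the gas phase; lower means more negative or less positive, and a lower member is named only where the two differ by more than 1.0 kcal/mol; a reaction energy is, for both members, the difference between the separate, relaxed molecules of the two sides, left-hand side subtracted from right-hand side; the level B3LYP-D3(BJ)/def2-SVP and electronic energy are common to the four reaction energies.

The trifluoromethyl member has a reaction energy of -82.2 kcal/mol in the gas phase, the methyl member one of -80.7 kcal/mol, so that the trifluoromethyl member lies 1.5 kcal/mol lower.

The trifluoromethyl member's reaction energy in a conductor-like polarizable continuum model of toluene amounts to -80.8 kcal/mol, the methyl member's to -79.6 kcal/mol; the trifluoromethyl member's reaction energy is the lower of the two, by 1.2 kcal/mol.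

Run the methyl member's reaction forwards and the trifluoromethyl member's backwards, on paper: the energy of that exchange is the methyl member's reaction energy less the trifluoromethyl member's.

On going from the gas phase to the conductor-like model of toluene the reaction energy of the trifluoromethyl member shifts by +1.4 kcal/mol, the one of the methyl member by +1.1 kcal/mol; the difference was +1.5 kcal/mol and becomes +1.2 kcal/mol: a change of 0.3 kcal/mol.

The count for this class covers 245 pairs built from 172 reactions: signs aside, the median is 1.2 kcal/mol for a reaction energy's shift and 0.2 kcal/mol for a difference's change, and 0.4 kcal/mol bounds the change in eight pairs out of ten; 156 pairs can be ranked in the gas phase, and in the conductor-like model of toluene the ranking is unchanged in 147, reversed in none and lost, as too close, in 9; the pairs counted for the class include this pair.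

If a pair is a new one of this class, the difference in the gas phase is kept as the estimate in the conductor-like model of toluene, with 0.4 kcal/mol either way covering eight cases out of ten; the ranking is kept in 147 of 156 ranked pairs; single reaction energies are shifted at least twice as much, 1.2 kcal/mol against 0.2 kcal/mol in the median; what is measured is the change of medium, not the error of the continuum model.

Carried over unchanged, this pair's difference would be off by 0.3 kcal/mol, within the 0.4 kcal/mol allowed; and the trifluoromethyl member keeps the lower reaction energy from the gas phase to the conductor-like model of toluene.

How often such an estimate holds was counted on some computed cases of the class; for further cases it may hold less often.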